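`COC(=O)[CH-:6][S@@+:4](C)[CH2:8][C:2](OC)=[CH2:5]>>COC(=O)[C@@H:6]([CH2:5][C:2](OC)=[CH2:8])[S:4]C`

`COC(=O)[CH-:6][S@@+:4](C)[CH2:8][C:2](c1ccco1)=[CH2:5]>>COC(=O)[C@@H:6]([CH2:5][C:2](c1ccco1)=[CH2:8])[S:4]C`

Taken from left to right as drawn, each of the two reactions is a [2,3]-sigmatropic rearrangement of an allylic sulfonium or ammonium ylide.

The two structures differ in one group, the substituent on C2: a methoxy group in the methoxy member and a 2-furyl group in the 2-furyl member. On the left-hand side of each reaction stands one molecule, a sulfur ylide. Its S4 carries the positive charge and is bonded to a methyl group, C6 and C8; its C6 carries the negative charge and the ester group. C8 is a methylene carbon bonded to C2, and C2 is joined by a double bond to the terminal methylene carbon C5. On the right-hand side stands one uncharged molecule, a sulfide, in which C6 is bonded to S4 and C5, and C8 is the terminal methylene carbon. In both members the right-hand side has a new bond, C5-C6, and C8-S4 is lost. C2-C8 rises to a double bond, and C5-C2 drops to a single bond. The changed group is attached to C2 through its oxygen in the methoxy member and through a ring carbon in the 2-furyl member, on both sides of the reaction. It therefore stands on an atom whose bonds to C5 and C8 change. C2 is next to C8, an end of the bond that breaks, and next to C5, an end of the bond that forms. S4 is two bonds away from C2 on the left-hand side, and C6 is two bonds away from C2 on the right-hand side.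

The four numbers rest on the structures optimised at B3LYP-D3(BJ)/def2-SVP, on which the harmonic frequencies are computed at the same level; what is compared throughout is the reaction energy at B3LYP-D3(BJ)/def2-SVP in the gas phase; for both members the reaction energy is taken between the reactant and the product, each at its lowest located minimum, right-hand side less left-hand side; a difference of 1.0 kcal/mol or less is too close to call; above that, the lower reaction energy is the more negative or less positive one; each free energy is that of ideal gases at 1 atm and 298.15 K.

Taken in electronic energy, the reaction energy is -38.5 kcal/mol in the methoxy member's case and -35.3 kcal/mol in the 2-furyl member's; the methoxy member's reaction energy is the lower of the two, by 3.2 kcal/mol.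

For the reaction energy in free energy the calculation returns -36.8 kcal/mol for the methoxy member and -35.9 kcal/mol for the 2-furyl member; the two differ by 0.9 kcal/mol: too close to call.

The difference, the 2-furyl member's reaction energy less the methoxy member's, is what a formal exchange would cost or give: the 2-furyl member's reaction forwards together with the methoxy member's backwards.

Between electronic energy and free energy the shifts in reaction energy are +1.7 kcal/mol for the methoxy member, -0.6 kcal/mol for the 2-furyl member: the difference goes from +3.2 kcal/mol to +0.9 kcal/mol, a change of 2.3 kcal/mol.

The count for this class covers 32 pairs built from 41 reactions: a reaction energy shifts by 1.4 kcal/mol in the median, a difference by 0.5 kcal/mol (sizes only); eight in ten differences change by 0.8 kcal/mol at most; a lower member can be named in electronic energy in 12 pairs: in free energy the same member is lower in 10, the other in none, and the call is too close in 2; this pair is one of the pairs counted for the class.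

For one more pair from the class, the difference in electronic energy serves as the estimate in free energy, to within 0.8 kcal/mol eight times out of ten; the lower member stays the lower in 10 of 12 pairs that can be ranked; one reaction energy alone shifts by 1.4 kcal/mol in the median, at least double the 0.5 kcal/mol of a difference; what is measured is the change of the kind of energy, not the error of the harmonic treatment.

Carried over unchanged, this pair's difference would be off by 2.3 kcal/mol, outside the 0.8 kcal/mol allowed; in electronic energy the lower reaction energy belongs to the methoxy member; in free energy the call is too close.

How often such an estimate holds was counted on some computed cases of the class; for further cases it may hold less often.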